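`C[C:2]#[N+:9][O-:4].[CH2:1]=[O:7]>>C[C:2]1=[N:9][O:4][CH2:1][O:7]1`

`Cl[C:2]#[N+:9][O-:4].[CH2:1]=[O:7]>>Cl[C:2]1=[N:9][O:4][CH2:1][O:7]1`

The two reactions drawn here belong to one class: read from left to right, each is a 1,3-dipolar cycloaddition of a nitrile oxide to a carbonyl group.

What stays the same in both reactions is the carbonyl partner, formaldehyde, and the three-atom chain of the nitrile oxide: C2 triply bonded to N9, which carries a formal positive charge, and N9 singly bonded to O4, which carries a formal negative charge. Two bonds form, C2-O7 and O4-C1, and no bond breaks outright. In the same step, O7-C1 drops to a single bond and C2-N9 drops to a double bond. The one group that is changed stands on C2, an atom that gains a bond: the methyl member carries a methyl group there, the chloro member a chlorine atom. Each product is a neutral five-membered ring of C2, N9, O4, C1 and O7, with the changed group still on C2. C1 is now a methylene between O4 and O7.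

Which barrier is the lower is said only for gaps over 1.0 kcal/mol; the barriers are given at B3LYP-D3(BJ)/def2-SVP, in the gas phase, all of them; both kinds of energy rest on the geometries computed at B3LYP-D3(BJ)/def2-SVP, and the harmonic frequencies are computed there too; for either member a barrier is the height above the separated molecules; a free energy here means 298.15 K and an ideal gas at 1 atm for every molecule; from two separated molecules a barrier in free energy also counts the free motion that is lost when the two move as one at the saddle point, which the electronic energy leaves out.

For the methyl member the barrier in electronic energy is 7.6 kcal/mol, for the chloro member it is 6.0 kcal/mol: the chloro member has the lower barrier, by 1.6 kcal/mol.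

In free energy the calculation gives 19.4 kcal/mol for the methyl member and 19.8 kcal/mol for the chloro member; the gap, 0.4 kcal/mol, is too close to call.

From electronic energy to free energy the methyl member's barrier moves by +11.8 kcal/mol and the chloro member's by +13.8 kcal/mol; the gap, the chloro member's barrier less the methyl member's, goes from -1.6 kcal/mol to +0.4 kcal/mol: a move of 2.0 kcal/mol.

Among 38 counted pairs that 39 reactions of the class form, a gap moves by 0.6 kcal/mol in the median where a barrier moves by 13.4 kcal/mol (sizes alone), and by 1.4 kcal/mol or less in eight pairs of ten; 33 of the pairs have a gap that is called in electronic energy: in free energy the order is kept in 28 of these, turned round in none and too close to call in 5; this pair is one of those counted.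

With a further pair of the class in view, the gap in free energy is estimated as the gap in electronic energy, plus or minus 1.4 kcal/mol in eight cases of ten; a single barrier is another matter: its median move, 13.4 kcal/mol, is at least twice the gap's, 0.6 kcal/mol; the 1.4 kcal/mol comes from the spread of the gaps' moves and says nothing of the error of the harmonic treatment.

Here the gap moves by 2.0 kcal/mol, which is beyond the allowance of 1.4 kcal/mol; the pair's order, called in electronic energy, comes too close to call in free energy.

How often such an estimate holds was counted on some computed cases of the class; for further cases it may hold less often.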